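`Cl[C:1]#[N+:5][N-:8]c1ccccc1.COC(OC)[C:9]#[CH:6]`

The question is what happens to the addition of a terminal alkyne to a chlorinated nitrile imine when the dimethoxymethyl group on C9 is replaced by a 2-fluorophenyl group. In `Cl[C:1]#[N+:5][N-:8]c1ccccc1`, chlorine sits on C1 and a phenyl ring on N8, with N5 between these two ends. The alkyne `COC(OC)[C:9]#[CH:6]` carries the dimethoxymethyl group on C9 and hydrogen on C6, and the alkyne `Fc1ccccc1[C:9]#[CH:6]` carries the 2-fluorophenyl group on C9 and hydrogen on C6. Drawn as whole reactions, the two members are `Cl[C:1]#[N+:5][N-:8]c1ccccc1.COC(OC)[C:9]#[CH:6]>>COC(OC)[c:9]1[c:1](Cl)[n:5][n:8](-c2ccccc2)[cH:6]1` and `Cl[C:1]#[N+:5][N-:8]c1ccccc1.Fc1ccccc1[C:9]#[CH:6]>>Fc1ccccc1-[c:9]1[c:1](Cl)[n:5][n:8](-c2ccccc2)[cH:6]1`. Two bonds form in each, C1-C9 and N8-C6, and they close a ring of five atoms: C1, N5, N8, C6 and C9. The changed group stands directly on an atom that gains a bond. In one member, C9 is bonded to a saturated carbon bearing two methoxy oxygens. In the other, C9 is bonded to a ring carbon, and fluorine sits on the neighbouring ring carbon.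

The forecaster reasoned that the aryl ring would conjugate with the triple bond and delocalize whatever appeared at C9. It thought the ortho fluorine would matter little beside that conjugation. The acetal carbon was thought to act through inductive pull alone, with no delocalization to offer. The forecaster concluded that the 2-fluorophenyl member would have the lower barrier, and it guessed a size for the gap.

What follows is electronic energy at ωB97M-V/def2-TZVP on geometries from B3LYP-D3(BJ)/def2-SVP in the gas phase wherever nothing else is named, with each barrier counted from the separated molecules. On the order of the two barriers, the blind forecast that the 2-fluorophenyl member would have the lower barrier does not hold: the barrier in electronic energy above the separated molecules at ωB97M-V/def2-TZVP//B3LYP-D3(BJ)/def2-SVP in the gas phase for the 2-fluorophenyl member, 5.1 kcal/mol, is higher than that for the dimethoxymethyl member, 3.6 kcal/mol. The blind forecast of 2.0 kcal/mol for the gap by which the 2-fluorophenyl member would lie below the other, both barriers taken in electronic energy above the separated molecules at ωB97M-V/def2-TZVP//B3LYP-D3(BJ)/def2-SVP in the gas phase, came out 3.5 kcal/mol too large. Going from one member to the other in the calculation, the barrier in electronic energy above the separated molecules at ωB97M-V/def2-TZVP//B3LYP-D3(BJ)/def2-SVP in the gas phase of the 2-fluorophenyl member lies 1.5 kcal/mol above that of the dimethoxymethyl member.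

Now the transition states. Bond orders are Wiberg bond orders in the IAO basis and charges are IAO charges, at B3LYP-D3(BJ)/def2-SVP. The bond on the changed atom is C1-C9, and its partner is N8-C6. At the transition state of the dimethoxymethyl member, C1-C9 and N8-C6 are about equally far along, and at the transition state of the 2-fluorophenyl member, C1-C9 and N8-C6 are about equally far along. Setting the members side by side, the two members are about the same in the mean share of their change in bond order that the two forming bonds have made, the charge on C1, the charge on N8, the charge on C9 and the charge on C6, all at the transition state. How evenly do the two bonds change? The synchronicity at the transition state of the dimethoxymethyl member, 0.90, is smaller than that at the transition state of the 2-fluorophenyl member, 1.00. As for the position on the path, the transition state is early in both members.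

Where does the step end? The reaction energy in electronic energy between the separate, relaxed molecules of the two sides at ωB97M-V/def2-TZVP//B3LYP-D3(BJ)/def2-SVP in the gas phase for the 2-fluorophenyl member, -116.7 kcal/mol, is higher than that for the dimethoxymethyl member, -119.0 kcal/mol. How far does the effect on the barrier hang on the method? The barrier in electronic energy above the separated molecules at B3LYP-D3(BJ)/def2-SVP in the gas phase for the dimethoxymethyl member, -0.6 kcal/mol, is lower than that for the 2-fluorophenyl member, 1.5 kcal/mol.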